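Read the groups on the reacting atoms straight off the drawing: `[CH3:3][OH:6].Fc1cccc(C[CH:4]=[O:1])c1>>[CH2:3]=[O:6].Fc1cccc(C[CH2:4][OH:1])c1`.

The step drawn here, read from left to right, is an uncatalysed transfer of two hydrogens from an alcohol to a carbonyl group.

On one side stands methanol, `[CH3:3][OH:6]`. Its carbon, C3, carries three hydrogens, H3 among them, and its oxygen, O6, carries H6. On the other side stands the aldehyde `[O:1]=[CH:4]Cc1cccc(F)c1`. Its carbonyl carbon, C4, is double-bonded to O1 and carries one hydrogen of its own. The third neighbour of C4 is a methylene group, and that methylene is attached to a benzene ring with a fluorine meta to it. Two hydrogens change partners. H3 leaves C3 and passes to C4: H3-C3 breaks and H3-C4 forms. H6 leaves O6 and passes to O1: O6-H6 breaks and H6-O1 forms. C3-O6 rises to a double bond in formaldehyde, `[CH2:3]=[O:6]`. C4-O1 drops to a single bond in the alcohol `[OH:1][CH2:4]Cc1cccc(F)c1`, where C4 carries the former H3 and O1 carries the former H6.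

All barriers rest on electronic energies from B3LYP-D3(BJ)/def2-SVP; a barrier is counted from the separated molecules; every structure stays as optimised in the gas phase; a solvent model changes the energy alone. The barrier of this step is 23.0 kcal/mol in a conductor-like polarizable continuum model of acetonitrile, 22.0 kcal/mol in the SMD (solvation model based on density) continuum model of acetonitrile; that makes a shift of -1.0 kcal/mol. With 249 steps of this class counted, the same change of model shifts the barrier by -0.8 kcal/mol in the median, and by -1.0 kcal/mol to -0.5 kcal/mol in eight of ten; this step is one of the counted; it lies at the lower edge of that span. For a further step that belongs to this class, to get the barrier in the SMD model of acetonitrile, take 0.8 kcal/mol off the one in the conductor-like model of acetonitrile, plus or minus 0.3 kcal/mol, the farthest that the span runs from its median; the margin is as wide as the shift scatters in the class and says nothing of a model's accuracy. With this step's own numbers the rule reads 23.0 kcal/mol less 0.8 kcal/mol, or 22.2 kcal/mol, while the SMD model of acetonitrile gives 22.0 kcal/mol; the gap, 0.2 kcal/mol, lies inside the margin; had nothing been taken off, 1.0 kcal/mol would lie between the two. On the same geometries the more reliable ωB97M-V/def2-TZVP puts this step's gas-phase barrier 8.7 kcal/mol higher than B3LYP-D3(BJ)/def2-SVP does.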